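As drawn, `C=[C:8]1[C:1](=O)[NH:6][CH2:4]1>>C=[C:8]=[CH2:4].O=[C:1]=[NH:6]` places a carbonyl oxygen on C1, one hydrogen on N6, two hydrogens on C4 and an exocyclic methylene group on C8. Steps of two public data sets, computed anew, with the same pattern of forming, breaking and order-changing bonds between the same elements make up its class. The reactant `C=[C:8]1[CH2:4][NH:6][C:1]1=O` is a four-membered lactam. Its ring runs from C8 to the carbonyl carbon C1, on to the amide nitrogen N6, then to the ring methylene carbon C4 and back to C8. C8 therefore has three neighbours: C1, C4 and the unlabelled exocyclic carbon, to which it is joined by a double bond. C1 likewise has three: C8, N6 and the oxygen. N6 stands between C1 and C4, and C4 stands between N6 and C8. The step takes this ring apart across two of its four bonds, which lie opposite each other. C1-C8 breaks. C4-N6 breaks. The two remaining ring bonds stay in place, and each gains a bond order: C4-C8 rises to a double bond, and N6-C1 rises to a double bond. No new bond joins atoms that were unbonded in the reactant, and every hydrogen stays on its atom. At the saddle point, the reacting atoms C1, N6, C4 and C8 form a ring of four atoms. Two molecules leave the step: allene `C=[C:8]=[CH2:4]`, in which C8 bears double bonds to C4 and to the exocyclic carbon, and isocyanic acid `[NH:6]=[C:1]=O`, in which C1 bears double bonds to N6 and to the oxygen. Gas phase, electronic energies, barriers from the minimum at the reactant end of the path; the geometries come from B3LYP-D3(BJ)/def2-SVP. This step's barrier is 62.6 kcal/mol at B3LYP/def2-SVP and 62.0 kcal/mol at B3LYP-D3(BJ)/def2-SVP: it moves by -0.6 kcal/mol. That move has a median of -0.5 kcal/mol in its class (85 steps computed alike) and runs from -0.8 kcal/mol to +0.1 kcal/mol in eight of ten: this step lies inside that span. Between B3LYP/def2-SVP and B3LYP-D3(BJ)/def2-SVP the class's median move is small, -0.5 kcal/mol: on a next step of this class computed alike it is the allowance that counts: 0.6 kcal/mol around the barrier at B3LYP/def2-SVP with the median added, as in eight of ten or more of these steps. This step's own sum, 62.1 kcal/mol, misses its barrier at B3LYP-D3(BJ)/def2-SVP by 0.1 kcal/mol: within the allowance; with nothing added the two barriers lie 0.6 kcal/mol apart; this step is itself among the 85 steps counted.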